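Two bonds have to form between `Cl[C:1]1=[CH:4]C[CH:3]=[CH:7]1` and `C[CH:6]=[S:9]`, and the open choice is which ends of the five-membered ring they join. C6 can bond to C4 and S9 to C3, as drawn in `Cl[C:1]1=[CH:4]C[CH:3]=[CH:7]1.C[CH:6]=[S:9]>>C[C@@H:6]1[C@H:4]2C[C@H:3]([CH:7]=[C:1]2Cl)[S:9]1`; or C6 can bond to C3 and S9 to C4, as drawn in `Cl[C:1]1=[CH:4]C[CH:3]=[CH:7]1.C[CH:6]=[S:9]>>C[C@H:6]1[C@@H:3]2C[C@@H:4]([C:1](Cl)=[CH:7]2)[S:9]1`. In either orientation C6-S9 drops to a single bond, C4-C1 and C7-C3 drop to single bonds, and C1-C7 rises to a double bond. The ring holds C1, which carries the chlorine, and C7 as the two inner carbons of the diene, with C4 bonded to C1 and C3 bonded to C7. S9 on C4 stands near the inner substituent, and S9 on C3 stands opposite it. Each orientation comes in an endo and an exo form, named by the methyl group on C6. The endo sulfur opposite inner substituent path leads to `C[C@H]1S[C@H]2C=C(Cl)[C@@H]1C2`, the endo sulfur near inner substituent path to `C[C@@H]1S[C@H]2C[C@@H]1C=C2Cl`, the exo sulfur near inner substituent path to `C[C@H]1S[C@H]2C[C@@H]1C=C2Cl`, and the exo sulfur opposite inner substituent path to `C[C@@H]1S[C@H]2C=C(Cl)[C@@H]1C2`.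

Two questions stay open. How high is each barrier, and does any path stand clear of the others? What differs at the four transition states?

On each of the four paths the reacting atoms form a ring of six atoms at the transition state. The bond orders are of Wiberg's kind, in the IAO basis and the charges are IAO charges, at B3LYP-D3(BJ)/def2-SVP. The transition states of the endo pair show lengths of 2.23 Å for C4-C6 and 2.58 Å for C3-S9 at the transition state of the endo sulfur opposite inner substituent path, and lengths of 2.25 Å for C3-C6 and 2.53 Å for C4-S9 at the transition state of the endo sulfur near inner substituent path. The exo pair has lengths of 2.25 Å for C3-C6 and 2.54 Å for C4-S9 at the transition state of the exo sulfur near inner substituent path, and lengths of 2.21 Å for C4-C6 and 2.64 Å for C3-S9 at the transition state of the exo sulfur opposite inner substituent path. The transition state is early in all four paths. On the two paths that bond S9 to C4, how far has C3-C6 come against C4-S9? At the transition state of the endo sulfur near inner substituent path, C3-C6 and C4-S9 are about equally far along; C3-C6 and C4-S9 are about equally far along at the transition state of the exo sulfur near inner substituent path.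

As to the energies, the setting, unless another is named: electronic energy, ωB97M-V/def2-TZVP//B3LYP-D3(BJ)/def2-SVP, the gas phase, with a barrier measured from the separated molecules. Starting with the endo pair, the calculation comes to a barrier on the endo sulfur opposite inner substituent path of 5.7 kcal/mol in electronic energy above the separated molecules at ωB97M-V/def2-TZVP//B3LYP-D3(BJ)/def2-SVP in the gas phase. The other endo path shows a barrier on the endo sulfur near inner substituent path of 6.9 kcal/mol in electronic energy above the separated molecules at ωB97M-V/def2-TZVP//B3LYP-D3(BJ)/def2-SVP in the gas phase. Turning to the exo pair, the calculation has a barrier on the exo sulfur near inner substituent path of 7.7 kcal/mol in electronic energy above the separated molecules at ωB97M-V/def2-TZVP//B3LYP-D3(BJ)/def2-SVP in the gas phase. The remaining exo path shows a barrier on the exo sulfur opposite inner substituent path of 6.5 kcal/mol in electronic energy above the separated molecules at ωB97M-V/def2-TZVP//B3LYP-D3(BJ)/def2-SVP in the gas phase.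

The two paths that bond S9 to C3 are now set against each other. The barrier in electronic energy above the separated molecules at ωB97M-V/def2-TZVP//B3LYP-D3(BJ)/def2-SVP in the gas phase of the endo sulfur opposite inner substituent path and that of the exo sulfur opposite inner substituent path lie 0.8 kcal/mol apart, which counts as about the same. Between those two, the endo sulfur opposite inner substituent path and the exo sulfur opposite inner substituent path lie too close to name a winner. Each path that bonds S9 to C4 can then be read against its partner of the same shape. Within the endo pair, from the endo sulfur near inner substituent path to the endo sulfur opposite inner substituent path the barrier in electronic energy above the separated molecules at ωB97M-V/def2-TZVP//B3LYP-D3(BJ)/def2-SVP in the gas phase goes down by 1.2 kcal/mol, from 6.9 kcal/mol to 5.7 kcal/mol. Within the exo pair, the barrier in electronic energy above the separated molecules at ωB97M-V/def2-TZVP//B3LYP-D3(BJ)/def2-SVP in the gas phase on the exo sulfur near inner substituent path, 7.7 kcal/mol, is higher than that on the exo sulfur opposite inner substituent path, 6.5 kcal/mol. One pair differs in both shape and orientation: the barrier in electronic energy above the separated molecules at ωB97M-V/def2-TZVP//B3LYP-D3(BJ)/def2-SVP in the gas phase on the exo sulfur opposite inner substituent path, 6.5 kcal/mol, and that on the endo sulfur near inner substituent path, 6.9 kcal/mol, are about the same. Over the four paths the calculation shows a range of 2.0 kcal/mol between the lowest and the highest value of the barrier in electronic energy above the separated molecules at ωB97M-V/def2-TZVP//B3LYP-D3(BJ)/def2-SVP in the gas phase in the series. Now the reaction energies, for the four products named at the outset: in rising order of the reaction energy in electronic energy between the separate, relaxed molecules of the two sides at ωB97M-V/def2-TZVP//B3LYP-D3(BJ)/def2-SVP in the gas phase: the endo sulfur opposite inner substituent path, -33.0 kcal/mol, and the endo sulfur near inner substituent path, -32.7 kcal/mol, and the exo sulfur opposite inner substituent path, -32.7 kcal/mol, and the exo sulfur near inner substituent path, -32.4 kcal/mol, about the same.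

What differs at the transition states themselves? The orientations differ in which ring carbon S9 meets, and S9 is the atom to inspect next. For the four paths side by side, in rising order of the charge on S9 at the transition state: the exo sulfur opposite inner substituent path, -0.13 e, and the endo sulfur opposite inner substituent path, -0.12 e, about the same; the endo sulfur near inner substituent path, -0.09 e, and the exo sulfur near inner substituent path, -0.09 e, about the same. Does the charge on S9 at the transition state go along with the barrier here?

Among the four paths, in every pair that differs in both, the lower barrier in electronic energy above the separated molecules at ωB97M-V/def2-TZVP//B3LYP-D3(BJ)/def2-SVP in the gas phase goes with the more negative charge on S9 at the transition state.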